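Let us put the drawing up and read it slowly: `n1(c2c(nc1O)c(nc[n:6]2)N)Cc1ccccc1.[CH3:3][Br:9]>>[n+:6]1(cnc(N)c2c1n(c(n2)O)Cc1ccccc1)[CH3:3].[Br-:9]` On the left, N6 is a ring nitrogen of the six-membered ring. Its two neighbours are a ring carbon bearing one hydrogen and a fusion carbon, and that fusion carbon also carries the ring nitrogen with the benzyl group. The amino group stands on the ring carbon across the six-membered ring from N6. In the bromomethane, C3 carries three hydrogens and Br9. On the right, N6 bears C3 and a formal positive charge, and Br9 stands alone as bromide. N6-C3 forms and C3-Br9 breaks.

What happens here is a displacement of halide from an alkyl halide by a pyridine-type nitrogen.

How high is the barrier of this step? Which kind of energy do we quote it in, and where do we put the zero? The drawing leaves all of this open, so we need a convention: the scale is gas-phase electronic energy, from the separate molecules, if nothing else is said. Coordinates and energies stem from a neural network potential named OrbMol v2. On that footing, this step has a 26.2 kcal/mol barrier, in electronic energy, above the separated molecules. The barrier belongs to a single initial conformer.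

Now we turn from the bare electronic energy to the other kind we have in hand. In the treatment of low modes after Grimme, each vibration's entropy lies between that of a harmonic oscillator and that of a free rotor, the softer vibrations standing closer to the rotor, while zero-point energy and enthalpy stay harmonic. The barrier counted from the isolated molecules grows by 12.5 kcal/mol when free energy (Grimme's treatment of low modes, 1 atm and 298 K) replaces electronic energy. The same saddle point then carries a 38.7 kcal/mol barrier, in free energy, above the isolated molecules.

What happens when we move the zero? Two partners give us two places to put it: the molecules apart, or the pair that they form. From the two partners' complex the electronic barrier is 6.2 kcal/mol higher than from the separate molecules. Written out, that is a 32.4 kcal/mol barrier, in electronic energy, above the partners' complex. Its free-energy counterpart is a 33.2 kcal/mol barrier, in free energy, above the two partners' complex. The potential approximates ωB97M-V with def2-TZVPD.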